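`COC(=O)C[C:1]#[N+:6][S-:3].c1cc([C:2]#[CH:7])ccn1`

The reacting carbon C1 of `COC(=O)C[C:1]#[N+:6][S-:3]` carries a methylene group, and this methylene group carries a methyl ester group, which places the ester carbonyl carbon one atom away from C1. From C1 the chain continues through N6 to S3. C1 is triply bonded to N6, N6 bears a formal positive charge, and S3, the terminal atom of the chain, bears a formal negative charge. This reactant is thus a nitrile sulfide with an ester-bearing side chain on its carbon. The other reactant, `c1cc([C:2]#[CH:7])ccn1`, is a terminal alkyne. Of its two alkyne carbons, C7 carries one hydrogen, and C2 carries a pyridine ring, attached through the ring carbon opposite the ring nitrogen. In the reaction, the new bond C1-C7 forms and the new bond S3-C2 forms, so that C1, N6 and S3 of the one molecule and C7 and C2 of the other are joined in one ring. C1-N6 and C7-C2, each drawn as a triple bond in its reactant, stand in the product as bonds of that ring. The product, `COC(=O)C[c:1]1[n:6][s:3][c:2](-c2ccncc2)[cH:7]1`, is an isothiazole, a five-membered ring of one sulfur atom, one nitrogen atom and three carbon atoms. In this ring, N6 stands between C1 and S3, and C7 stands between C1 and C2. C1 keeps the methylene group with its methyl ester group, C7 keeps its hydrogen, and C2, bonded to S3, keeps the pyridine ring. The ester group and the pyridine ring are drawn unchanged on both sides of the equation.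

For this reaction's class there is a card, counted over 41 reactions that we computed ourselves; as drawn, each is a 1,3-dipolar cycloaddition of a nitrile sulfide to an alkyne, and each has a path that joins its two ends; all of them are computed here along the path that bonds the substituted carbon of the alkyne to the sulfur end of the dipole, and pair a nitrile sulfide with a terminal alkyne; the card was counted without this reaction, of which the same holds. The level is ωB97M-V/def2-TZVP//B3LYP-D3(BJ)/def2-SVP in the gas phase, the energies are electronic, and a barrier counts from the separated molecules. From 5.6 kcal/mol to 11.5 kcal/mol run the middle eight tenths of the card's barriers; their median, 8.4 kcal/mol, is what the card estimates for this reaction. How far such an estimate carries, the members show: left out in turn and given the median of the others, they are missed by 1.9 kcal/mol on the mean; for 44% of them the estimate lies within two kcal/mol. This reaction's calculated barrier is 9.6 kcal/mol. Against the card's middle eight tenths this barrier lies inside the span. At 1.2 kcal/mol too low, the estimate's miss is smaller than the card's mean error of 1.9 kcal/mol. At the saddle point, C1-C7: between 2.16 Å and 2.36 Å in eight of ten of the card's reactions, 2.24 Å in their median, which is the estimate, 2.23 Å in the calculation, 0.01 Å apart; S3-C2: between 2.71 Å and 3.32 Å in eight of ten of the card's reactions, 2.85 Å in their median, which is the estimate, 2.96 Å in the calculation, 0.11 Å apart. Which of the two forming bonds is the longer, the estimate has right: S3-C2. As judged by how far its bonds have changed, the saddle point is early.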